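`[H]/N=[CH:4]\[C:5](N)(O)[C:8](O)=[CH2:6]`

The forecaster reasoned that C4, the imine carbon, would be handed from one terminus of a three-carbon frame to the other in a single shift, bound to both termini at once at the transition state. The forecaster argued that such a shift should be costly, since one carbon would have to bridge two centres while the frame adjusts to let both reach it. Against this cost it reasoned that the amino and hydroxyl groups on C5 should take up the electron deficiency expected to develop there as the old bond lengthens. The forecaster thought that the carbon-nitrogen double bond at C4 could support the partial detachment of that carbon, and that the hydroxyl group on C8 should make C6 receptive to it. From these points the forecaster concluded that the barrier should be eased against an unassisted shift, but that it should stay in the range of difficult migrations. For the geometry it expected both changing bonds to be long and close in length, with the breaking bond expected to be slightly the shorter. The forecaster judged that the transition state would be central.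

The structures themselves can be read directly. The reactant is `[H]/N=[CH:4]\[C:5](N)(O)[C:8](O)=[CH2:6]` and the product is `[H]/N=[CH:4]\[CH2:6]/[C:8](O)=[C:5](/N)O`. In the reactant C4 is bonded to C5, which also carries an amino group and a hydroxyl group and is bonded to C8. In the product C4 is attached to the methylene carbon C6. Between the two drawings C5-C4 breaks and C6-C4 forms. C6-C8 drops to a single bond, and C5-C8 rises to a double bond. The four reacting atoms C4, C5, C8 and C6 form a ring of four at the transition state.

The first question is how long the two bonds to C4 are at the saddle point. The calculation gives 2.05 Å for C6-C4 and 2.06 Å for C5-C4 at the transition state. Before any electronic measure is quoted, its definition is needed: the bond orders are of Wiberg's kind, in the IAO basis and the charges are IAO charges, at B3LYP-D3(BJ)/def2-SVP on the data set's geometries. For the bonds to the migrating carbon the calculation gives C6-C4 with a bond order of 0.41 at the transition state and C5-C4 with a bond order of 0.32. In the three-carbon frame it gives C5-C8 with a bond order of 1.17 and C6-C8 with a bond order of 1.18. On how far each bond to C4 has changed: C6-C4 stands at 40% of its change in bond order, and C5-C4 stands at 66% of its change in bond order. On their average: the two forming and breaking bonds have made 53% of their change in bond order on average. The calculated charges include 0.22 e on C5 and -0.44 e on C6.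

The energies require a stated convention: unless something else is named, an energy here is an electronic energy at B3LYP-D3/TZVP in the gas phase, and a barrier is counted from the reactant as the data set optimised it on its own. The saddle point and the energies, at B3LYP-D3/TZVP, come from the RGD1 data set, which assigned the saddle point to this reaction with a trained classifier and reports no path followed from it at a DFT level; ours, on the data set's geometries, are the bond orders and charges, at B3LYP-D3(BJ)/def2-SVP. What is shown is therefore three stationary structures and their energies. For the forward direction the calculation gives a barrier of 66.7 kcal/mol in electronic energy at B3LYP-D3/TZVP in the gas phase (above the reactant as the data set optimised it on its own). Between the two sides it gives a -1.3 kcal/mol reaction energy in electronic energy at B3LYP-D3/TZVP in the gas phase (between the molecules of the two sides, each as the data set optimised it on its own). For the back reaction it gives a reverse barrier in electronic energy at B3LYP-D3/TZVP in the gas phase (above the product as the data set optimised it on its own) that comes to 68.1 kcal/mol.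

The verdicts can now be taken item by item. On the forming bond: the blind forecast of 2.20 Å for C6-C4 at the transition state is 0.15 Å longer than the calculated value and counts as a hit. On the breaking bond: the forecast of 2.10 Å for C5-C4 is 0.04 Å longer than the calculated value and counts as a hit. On the position of the transition state: the blind forecast that the transition state would be central holds: the transition state is central. On the barrier: the blind forecast of 40.0 kcal/mol for the barrier in electronic energy at B3LYP-D3/TZVP in the gas phase (above the reactant as the data set optimised it on its own) lies 26.7 kcal/mol under the calculated value.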